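`O=[c:3]1[o:5][c:9](C2OCCO2)[n:8][s:2]1>>O=[C:3]=[O:5].C1COC([C:9]#[N+:8][S-:2])O1`

`O=[c:3]1[o:5][c:9](-c2ccc(Cl)cc2)[n:8][s:2]1>>O=[C:3]=[O:5].Clc1ccc([C:9]#[N+:8][S-:2])cc1`

One class holds both reactions shown: taken from left to right as drawn, either one is a loss of carbon dioxide from a 1,3,4-oxathiazol-2-one to a nitrile sulfide.

One group is changed between the two structures, and on both sides of each reaction it stands on C9, an atom whose bonds change: the 1,3-dioxolan-2-yl member carries a 1,3-dioxolan-2-yl group there, the 4-chlorophenyl member a 4-chlorophenyl group. The left-hand side of each reaction is one molecule built on a five-membered ring. The ring atoms run S2, C3, O5, C9, N8, with a carbonyl oxygen on C3. The right-hand side of each reaction is two molecules: carbon dioxide, made up of C3, O5 and the carbonyl oxygen, and a nitrile sulfide, an open chain running from the group through C9 and N8 to S2. Two bonds of the ring are gone, C9-O5 and S2-C3. C3-O5 rises to a double bond. C9-N8 is a triple bond on the right-hand side, where N8 has a formal positive charge and S2 a formal negative charge. The 1,3-dioxolan-2-yl group is joined to C9 through the carbon between its two ring oxygens, the 4-chlorophenyl group through a ring carbon, with the chlorine on the opposite carbon of that ring, further off.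

Neither kind of energy has structures of its own: structures and harmonic frequencies are those of B3LYP-D3(BJ)/def2-SVP; the level B3LYP-D3(BJ)/def2-SVP and the gas phase are common to the four reaction energies; reaction energies are ranked with their signs, the more negative being the lower, and not ranked at 1.0 kcal/mol or less apart; right-hand side less left-hand side, taken between the separate, relaxed molecules of the two sides: that is either member's reaction energy; in the free energies the temperature is 298.15 K and each molecule is an ideal gas at 1 atm; one molecule ends as two in both reactions: translation and rotation are gained at the cost of vibration, a gain of entropy that the free energy counts and the electronic energy does not.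

The 1,3-dioxolan-2-yl member has a reaction energy of 17.4 kcal/mol in electronic energy, the 4-chlorophenyl member one of 14.8 kcal/mol; the two differ by 2.6 kcal/mol, with the 4-chlorophenyl member the lower.

In free energy the reaction energy of the 1,3-dioxolan-2-yl member is 3.6 kcal/mol and that of the 4-chlorophenyl member 1.1 kcal/mol: the 4-chlorophenyl member is lower in reaction energy by 2.5 kcal/mol.

On paper, the 4-chlorophenyl member's reaction forwards and the 1,3-dioxolan-2-yl member's backwards add up to an exchange, whose energy is the 4-chlorophenyl member's reaction energy less the 1,3-dioxolan-2-yl member's.

On going from electronic energy to free energy the reaction energy of the 1,3-dioxolan-2-yl member shifts by -13.8 kcal/mol, the one of the 4-chlorophenyl member by -13.7 kcal/mol; with its sign, the difference is -2.6 kcal/mol before and -2.5 kcal/mol after the change, 0.1 kcal/mol apart.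

Within the class (189 counted pairs from 157 reactions), a reaction energy shifts by 14.0 kcal/mol in the median, a difference by 0.2 kcal/mol (sizes only); eight in ten differences change by 0.5 kcal/mol at most; for the 50 pairs that can be ranked in electronic energy, the ranking in free energy is the same in 43, reversed in none and too close to call in 7; this pair is part of that count.

For one more pair from the class, take the difference as it stands in electronic energy and use that value in free energy: eight pairs out of ten stay within 0.5 kcal/mol; of the 50 ranked pairs the ranking survives in 43; the 0.2 kcal/mol of a difference compares with 14.0 kcal/mol for a reaction energy on its own: at least double; what is measured is the change of the kind of energy, not the error of the harmonic treatment.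

In this pair the difference changes by 0.1 kcal/mol, within the rule's 0.5 kcal/mol; the ranking is the same both times: the 4-chlorophenyl member lies lower in electronic energy and in free energy.

How often such an estimate holds was counted on some computed cases of the class; for further cases it may hold less often.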